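`[N-:7]=[N+:3]=[O:8].CC(C)(C)[CH:4]=[CH2:1]>>CC(C)(C)[C@H:4]1[O:8][N:3]=[N:7][CH2:1]1`

`[N-:7]=[N+:3]=[O:8].C[Si](C)(C)O[CH:4]=[CH2:1]>>C[Si](C)(C)O[C@@H:4]1[O:8][N:3]=[N:7][CH2:1]1`

The two reactions drawn here belong to one class: read from left to right, each is a 1,3-dipolar cycloaddition of nitrous oxide to an alkene.

Same in both: nitrous oxide, a chain of three atoms, N7, N3, O8, with N3 in the middle. As drawn, N3 has the formal plus and N7 the formal minus. Its partner is a terminal alkene with its double bond between C4 and C1. C1 is the bare methylene end, and C4 has one hydrogen plus the group that varies.

Two bonds form, the same two in the tert-butyl member and the trimethylsiloxy member: O8-C4 and N7-C1. No bond breaks as drawn. O8-N3 drops to a single bond, and so does C4-C1.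

The one change is the group on C4. In the tert-butyl member, C4 is bonded to a carbon carrying three methyl groups. In the trimethylsiloxy member, C4 is bonded to an oxygen of the group (not O8), and that oxygen is bonded to a silicon carrying three methyl groups. Note for later: in both members the group sits directly on a reacting atom, one that gains a bond.

Each product is one neutral molecule, a ring of five atoms running C4, O8, N3, N7, C1 and back to C4, with a double bond between N3 and N7. C1 is now a ring methylene, and C4 keeps its group.

Two barriers that lie 1.0 kcal/mol or less apart count as too close to call; the barriers are given in electronic energy, in the gas phase; each structure is the one optimised at B3LYP-D3(BJ)/def2-SVP, whatever the level of its energy; the zero of both barriers is the separated molecules.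

At B3LYP/def2-SVP the barrier is 27.1 kcal/mol for the tert-butyl member and 25.4 kcal/mol for the trimethylsiloxy member: the two lie 1.7 kcal/mol apart, and the trimethylsiloxy member has the lower barrier.

The barriers at B3LYP-D3(BJ)/def2-SVP are 21.6 kcal/mol for the tert-butyl member and 20.0 kcal/mol for the trimethylsiloxy member: the trimethylsiloxy member has the lower barrier, by 1.6 kcal/mol.

The barriers move by -5.5 kcal/mol for the tert-butyl member and by -5.4 kcal/mol for the trimethylsiloxy member between B3LYP/def2-SVP and B3LYP-D3(BJ)/def2-SVP; the gap, the trimethylsiloxy member's barrier less the tert-butyl member's, goes from -1.7 kcal/mol to -1.6 kcal/mol: a move of 0.1 kcal/mol.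

Over 245 counted pairs, made of 216 reactions of this class, a gap moves by 0.4 kcal/mol in the median where a barrier moves by 5.6 kcal/mol (sizes alone), and by 0.8 kcal/mol or less in eight pairs of ten; taken over the 124 pairs whose gap is called at B3LYP/def2-SVP: the same order at B3LYP-D3(BJ)/def2-SVP in 110, the other order in none, too close to call in 14; this pair is one of those counted.

For a further pair of this class, the gap at B3LYP/def2-SVP carries over to B3LYP-D3(BJ)/def2-SVP as it is, within 0.8 kcal/mol in eight cases of ten; the barriers themselves move at least twice as far: 5.6 kcal/mol in the median against 0.4 kcal/mol; none of these numbers says how accurate either level is.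

This pair's gap moves by 0.1 kcal/mol, within the allowance of 0.8 kcal/mol; the trimethylsiloxy member has the lower barrier at B3LYP/def2-SVP and at B3LYP-D3(BJ)/def2-SVP alike: the order holds.

How often such an estimate holds was counted on some computed cases of the class; for further cases it may hold less often.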